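`CC(C)(C)[CH:3]=[C:6]=O.CC(Cl)=[C:5]=[O:9]`

Two bonds have to be made, C3-C5 and C6-O9, while C3-C6 drops to a single bond and C5-O9 drops to a single bond. Every atom of the two starting molecules ends up in the product, and nothing leaves.

One molecule is tert-butylketene, `CC(C)(C)[CH:3]=[C:6]=O`. C3 is its end carbon and carries one hydrogen and the tert-butyl group. C6 is its central carbon, doubly bonded to C3 and to an oxygen that bears no label.

The other molecule is chloromethylketene, `CC(Cl)=[C:5]=[O:9]`. Its end carbon bears no label and carries a methyl group and a chlorine atom. C5 is its central carbon and O9 is its oxygen.

So each molecule brings one double bond to the new ring: tert-butylketene supplies the carbon-carbon double bond between C3 and C6, and chloromethylketene supplies the carbon-oxygen double bond between C5 and O9.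

The product is `C/C(Cl)=[C:5]1/[C@H:3](C(C)(C)C)[C:6](=O)[O:9]1`, and it holds one four-membered ring. Going round that ring, the atoms are C3, C5, O9 and C6, and C6 closes back onto C3. It is a cyclic ester: O9 is the ring oxygen, and C6 is the carbonyl carbon, still holding the unlabelled oxygen as its carbonyl oxygen.

C3 is a ring carbon that still bears its hydrogen and the tert-butyl group, and it is a stereocentre as drawn. The tert-butyl group therefore sits directly on the ring, between C5 and C6 in the sense of its neighbours. The methyl group and the chlorine atom stay together on their own carbon, which lies outside the ring and is doubly bonded to C5. That outer double bond comes over from chloromethylketene as drawn, and it puts both groups one carbon out from the ring.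

As drawn, this reaction is a [2+2] cycloaddition of two ketenes to a 4-alkylidene beta-lactone (the diketene type); a card of that class is counted over 30 such reactions that we have computed ourselves, each with a path that joins its two ends; all of them pair ketene or a monosubstituted ketene with a disubstituted ketene, come from parent structures in which the group on the end carbon of one ketene and the second group, beside methyl, on the end carbon of the other are varied, and have 11 to 14 non-hydrogen atoms in all. At ωB97M-V/def2-TZVP//B3LYP-D3(BJ)/def2-SVP in the gas phase, all energies are electronic; a barrier counts from the separated molecules. The card's median barrier is 16.6 kcal/mol, and eight of ten of its barriers lie between 10.9 kcal/mol and 21.1 kcal/mol. How far such an estimate carries, the members show: left out in turn and given the median of the others, they are missed by 3.7 kcal/mol on the mean; for 33% of them the estimate lies within two kcal/mol. Made without this reaction, the estimate is 16.7 kcal/mol. The calculation gives a barrier of 16.6 kcal/mol. Among the card's barriers this one lies inside the span that holds eight of ten. At 0.1 kcal/mol too high, the estimate's miss is smaller than the card's mean error of 3.7 kcal/mol. At the saddle point, for C3-C5 eight of ten of the card's reactions have 1.65 Å to 2.11 Å, the card estimates 1.91 Å, and the calculation gives 1.80 Å; for C6-O9 eight of ten of the card's reactions have 2.09 Å to 2.48 Å, the card estimates 2.35 Å, and the calculation gives 2.45 Å. The saddle point is early, judged by how far the bond changes have come.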